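The methyl member is drawn as `CC(C)(C)[C:2]#[N+:9][N-:8]C.C[CH:6]=[CH2:5]>>CC(C)(C)[C:2]1=[N:9][N:8](C)[CH2:5][C@H:6]1C`, and the methoxy member as `CC(C)(C)[C:2]#[N+:9][N-:8]C.CO[CH:6]=[CH2:5]>>CO[C@H:6]1[C:2](C(C)(C)C)=[N:9][N:8](C)[CH2:5]1`. The two reactions drawn here belong to one class: read from left to right, each is a 1,3-dipolar cycloaddition of a nitrile imine to an alkene.

The single change between the two structures lies in the alkene: C6 bears a methyl group in the methyl member and a methoxy group, attached through its oxygen, in the methoxy member. The alkene is propene in the one and methyl vinyl ether in the other. The second molecule is the same in both: a nitrile imine with the chain C2, N9 and N8, a tert-butyl group on C2, a methyl group on N8, a formal positive charge on N9 and a formal negative charge on N8. In both reactions two new bonds form, C2-C6 and N8-C5, and no bond is drawn as breaking. C6-C5 drops to a single bond, and C2-N9, drawn as a triple bond in the nitrile imine, is a double bond in the product. The changed group stands directly on a reacting atom: C6 is one end of the new bond C2-C6. The other alkene carbon, C5, is a methylene end. Each product is a neutral five-membered ring of C2, N9, N8, C5 and C6.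

For either member a barrier is the height above the separated molecules; no structure is optimised anew in the solvent model: the geometries are the gas-phase ones; at 1.0 kcal/mol or less a gap counts as too close to call; all barriers here are electronic energies from one level, B3LYP-D3(BJ)/def2-SVP. The barriers in the gas phase are 3.8 kcal/mol for the methyl member and 4.6 kcal/mol for the methoxy member: the two lie 0.8 kcal/mol apart, too close to call. In a conductor-like polarizable continuum model of toluene the barrier is 4.8 kcal/mol for the methyl member and 6.1 kcal/mol for the methoxy member; between the two lies a gap of 1.3 kcal/mol, the methyl member being the lower. Going from the gas phase to the conductor-like model of toluene, the barrier of the methyl member moves by +1.0 kcal/mol, that of the methoxy member by +1.5 kcal/mol; the gap, the methoxy member's barrier less the methyl member's, goes from +0.8 kcal/mol to +1.3 kcal/mol: a move of 0.5 kcal/mol. Taking the counted pairs of the class together, 51 pairs of 66 reactions, by size, the median move is 1.3 kcal/mol for a barrier and 0.3 kcal/mol for a gap, and eight gaps of ten move by 0.6 kcal/mol or less; taken over the 34 pairs whose gap is called in the gas phase: the same order in the conductor-like model of toluene in 33, the other order in none, too close to call in 1; this pair is one of those counted. Should a further pair of this class come up, the gap in the gas phase carries over to the conductor-like model of toluene as it is, within 0.6 kcal/mol in eight cases of ten; against a gap's 0.3 kcal/mol, a barrier's own median move is 1.3 kcal/mol: twice as much or more; none of these numbers says how accurate the continuum model is. This pair's own move of the gap, 0.5 kcal/mol, lies within the 0.6 kcal/mol that covers eight cases of ten; in the gas phase the two are too close to call; in the conductor-like model of toluene the methyl member has the lower barrier.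

How often such an estimate holds was counted on some computed cases of the class; for further cases it may hold less often.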